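Student: When people quote "the barrier" of a step, which number do they mean, and how high is it for this one?

Tutor: Begin with the drawing: `[BH3-:3][NH3+:1].C[C:8](C)=[N:5]c1cccc(C#N)c1>>[BH2:3][NH2:1].C[CH:8](C)[NH:5]c1cccc(C#N)c1`. On the left stand two molecules. In the first, B3 and N1 are bonded to each other, with a formal negative charge on B3 and a formal positive charge on N1. B3 carries three hydrogens, H3 among them, and N1 carries three, H1 among them. In the second, C8 bears two methyl groups and a double bond to N5, and N5 bears a benzene ring with a cyano group in the meta position. On the right, the former H1 stands on N5 and the former H3 stands on C8. Reading across, H1-N5 and H3-C8 form, and H1-N1 and B3-H3 break. C8-N5 drops to a single bond.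

As drawn, from left to right, this step is a transfer of two hydrogens from an amine borane to an imine.

Two things are open. How high does the energy stand at the saddle point between the two sides? And does one saddle point carry one number, or several?

Let me fix the terms before any energy: what follows is electronic energy at ωB97M-V/def2-TZVP on geometries from B3LYP-D3(BJ)/def2-SVP in the gas phase wherever nothing else is named, with each barrier counted from the separated molecules. On those terms, the saddle point of this step has a 12.7 kcal/mol barrier in electronic energy above the separated molecules at ωB97M-V/def2-TZVP//B3LYP-D3(BJ)/def2-SVP in the gas phase.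

That is one correct answer, and the same saddle point has others, all correct. Hold the geometries fixed, change only the level, and look at what becomes of the number. The barrier in electronic energy above the separated molecules in the gas phase, always with the saddle point and the minima on both sides as optimised at B3LYP-D3(BJ)/def2-SVP, comes to 5.6 kcal/mol at B3LYP-D3(BJ)/def2-SVP, 10.5 kcal/mol at B3LYP-D3(BJ)/def2-TZVP, 9.3 kcal/mol at M06-2X/6-31G(d), 11.0 kcal/mol at M06-2X/def2-TZVP and 12.7 kcal/mol at ωB97M-V/def2-TZVP.

Now set these, one at a time, against the level that supplied the geometries. In electronic energy in the gas phase, the change from B3LYP-D3(BJ)/def2-SVP to B3LYP-D3(BJ)/def2-TZVP//B3LYP-D3(BJ)/def2-SVP raises the barrier, counted from the separated molecules, by 4.9 kcal/mol. Next, in electronic energy in the gas phase, the change from B3LYP-D3(BJ)/def2-SVP to M06-2X/6-31G(d)//B3LYP-D3(BJ)/def2-SVP raises the barrier, counted from the separated molecules, by 3.7 kcal/mol. Then, in electronic energy in the gas phase, the change from B3LYP-D3(BJ)/def2-SVP to M06-2X/def2-TZVP//B3LYP-D3(BJ)/def2-SVP raises the barrier, counted from the separated molecules, by 5.4 kcal/mol. Each of these numbers belongs to one and the same saddle point, with one and the same geometry.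

Where does the step lead once it has passed that saddle point?

The step has a reaction energy of -22.4 kcal/mol in electronic energy between the minima at the two ends of the path at B3LYP-D3(BJ)/def2-SVP in the gas phase. The step shows a reaction energy of -23.0 kcal/mol in electronic energy between the minima at the two ends of the path at ωB97M-V/def2-TZVP//B3LYP-D3(BJ)/def2-SVP in the gas phase.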